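Trust nothing yet but the drawing: `CO[C:7]([N-:5][N+:3]#[C:2]C)=[O:4]>>CO[c:7]1[n:5][n:3][c:2](C)[o:4]1`. C2 carries a methyl group and is drawn triple-bonded to N3, which bears a formal plus charge. N5, the neighbour of N3, bears a formal minus charge and links N3 to C7. C7 holds a methoxy group and is doubly bonded to O4. The atoms therefore run as a chain: C2, N3, N5, C7, O4. C2 and O4 stand at its two ends, so a bond between them closes a ring. The methyl group stays on C2 and the methoxy group stays on C7 on both sides of the drawing.

The step drawn here, read from left to right, is a ring closure of an N-acyl nitrile imine to a 1,3,4-oxadiazole.

The product `CO[c:7]1[n:5][n:3][c:2](C)[o:4]1` holds a five-membered ring, and it carries no formal charges. One bond is drawn as new, C2-O4, and none is drawn as lost. On the right-hand side C7-O4 drops to a single bond and N5-C7 gains double-bond character. C2-N3, triple on the left, is a ring bond on the right.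

The drawing is silent on energies and distances, and a sceptic wants both on stated terms. For the energies, barriers are counted from the minimum at the reactant end of the path; unless something else is named they are given in electronic energy, in the gas phase, at B3LYP-D3(BJ)/def2-SVP. For the bonds, the bond orders are of Wiberg's kind, in the IAO basis.

Start with the pair that has to meet, C2 and O4. How far apart do they stand on the climb? 25% into the stretch of the path in which the bonds change, the electronic energy at B3LYP-D3(BJ)/def2-SVP in the gas phase stands at 9.6 kcal/mol above the minimum at the reactant end of the path; C2-O4 is 2.28 Å long (bond order 0.20).

A distance alone locates nothing, so the top of the climb needs its own answer. Where does the transition state lie? The transition state comes at 29% of the stretch of the path in which the bonds change. Judged by how far the bond changes have come, the transition state is early.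

How high is the barrier? The climb comes out as a barrier in electronic energy above the minimum at the reactant end of the path at B3LYP-D3(BJ)/def2-SVP in the gas phase that comes to 9.7 kcal/mol. Beside it stands a barrier in electronic energy above the minimum at the reactant end of the path at ωB97M-V/def2-TZVP//B3LYP-D3(BJ)/def2-SVP in the gas phase that comes to 7.1 kcal/mol.

The path runs in one stage.

Back to C2-O4, the one bond drawn as new. Where does the change in C2-O4 reach its midpoint? C2-O4 is half changed at 59% of the stretch of the path in which the bonds change.

One more test for the same pair. What has become of the distance between C2 and O4 at the far side of the stretch? 95% into the stretch of the path in which the bonds change, the electronic energy at B3LYP-D3(BJ)/def2-SVP in the gas phase stands at 15.5 kcal/mol below the minimum at the reactant end of the path; C2-O4 is 1.50 Å long (bond order 0.94).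

The point at 95% of that stretch is not the path's end: its energy stands 8.5 kcal/mol above the minimum at the product end of the path. The calculation gives a -24.0 kcal/mol reaction energy in electronic energy between the minima at the two ends of the path at B3LYP-D3(BJ)/def2-SVP in the gas phase. With the geometries unchanged, a better level, ωB97M-V/def2-TZVP, gives this step a reaction energy of -32.6 kcal/mol.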